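The bonds to be made in `[CH:8]#[N+:4][CH2-:2].FC(F)(F)OC[C:9]#[CH:1]>>FC(F)(F)OC[C:9]1=[CH:1][CH2:2][N:4]=[CH:8]1` are C8-C9 and C2-C1. As drawn, from left to right, this step is a 1,3-dipolar cycloaddition of a nitrile ylide to an alkyne. The ylide, `[CH:8]#[N+:4][CH2-:2]`, is a chain of three heavy atoms. C8 carries one hydrogen and is triple-bonded to N4, which bears the formal positive charge; N4 is singly bonded to C2, a methylene end that bears the formal negative charge. The alkyne, `[CH:1]#[C:9]COC(F)(F)F`, has its triple bond at the end of the chain. C1 is the end carbon and carries one hydrogen. C9 is the inner carbon of the triple bond and carries a methylene group, whose oxygen bears the trifluoromethyl group. The new bond C8-C9 joins the hydrogen-bearing end of the ylide to the substituted alkyne carbon, and the new bond C2-C1 joins the methylene end to the terminal alkyne carbon. The product, `FC(F)(F)OC[C:9]1=[CH:1][CH2:2][N:4]=[CH:8]1`, is a neutral five-membered ring of C9, C1, C2, N4 and C8. In it C9-C1 is a double bond, N4, now uncharged, is doubly bonded to C8, and C9 bears the side chain with the ether oxygen. In this class two molecules meet at the saddle point; its barriers here are measured from the separated molecules, at B3LYP-D3(BJ)/def2-SVP, gas phase, on that level's own geometries and harmonic frequencies. A barrier with zero-point energy is the electronic barrier plus the change in the energy that vibrations retain at absolute zero. With zero-point energy the barrier of this step reads 4.0 kcal/mol, in electronic energy 2.9 kcal/mol: they differ by the correction, +1.1 kcal/mol. The class is counted over 167 steps: their median correction is +0.9 kcal/mol, and four in five of them fall between +0.5 kcal/mol and +1.2 kcal/mol; the step told here lies inside that range. With 0.9 kcal/mol added, the electronic barrier met the barrier with zero-point energy within 0.4 kcal/mol in at least four of five counted steps; the same serves for a further step of the class. 2.9 kcal/mol plus 0.9 kcal/mol makes 3.8 kcal/mol; computed: 4.0 kcal/mol; the gap, 0.2 kcal/mol, lies inside the margin.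

How often such an estimate holds was counted on some computed cases of the class; for further cases it may hold less often.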